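In `CS(=O)(=O)/[CH:9]=[CH:6]/[CH:3]=[CH2:8].CO/[CH:2]=[CH:7]/C#N>>CO[C@@H:2]1[C@H:9](S(C)(=O)=O)[CH:6]=[CH:3][CH2:8][C@H:7]1C#N`, the bonds that have to be made are C8-C7 and C9-C2. C8-C3, C6-C9 and C7-C2 each drop to a single bond, and C3-C6 rises to a double bond. The step drawn here, read from left to right, is a Diels-Alder reaction. The methanesulfonyl group stands on C9, the methoxy group on C2 and the cyano group on C7, and the product carries all three on a six-membered ring built from C2, C9, C6, C3, C8 and C7. The transition state in the calculation is exo, taking the cyano group as reference, and its reacting atoms form a ring of six atoms.

How high does this saddle point stand, in which kind of energy, and from which zero is its height counted? How many different numbers can one saddle point carry? Unless something else is named, barriers are counted from the separated molecules and given in electronic energy, in the gas phase, at ωB97M-V/def2-TZVP//B3LYP-D3(BJ)/def2-SVP. Starting from the bare electronic energy, the calculation has a barrier of 17.1 kcal/mol in electronic energy above the separated molecules at ωB97M-V/def2-TZVP//B3LYP-D3(BJ)/def2-SVP in the gas phase.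

Zero-point energy is the next term, and with it the figure is a barrier of 18.7 kcal/mol in electronic energy with zero-point energy above the separated molecules at ωB97M-V/def2-TZVP//B3LYP-D3(BJ)/def2-SVP in the gas phase. Enthalpy comes next, with a barrier of 17.9 kcal/mol in enthalpy above the separated molecules at ωB97M-V/def2-TZVP//B3LYP-D3(BJ)/def2-SVP in the gas phase. The passage to free energy brings a barrier of 32.7 kcal/mol in free energy (harmonic, 1 atm) above the separated molecules at ωB97M-V/def2-TZVP//B3LYP-D3(BJ)/def2-SVP in the gas phase. Treating the low modes after Grimme gives a barrier of 33.2 kcal/mol in free energy (low modes after Grimme, 1 atm) above the separated molecules at ωB97M-V/def2-TZVP//B3LYP-D3(BJ)/def2-SVP in the gas phase. The standard state names the reference concentration or pressure at which each dissolved species is taken to be present when a free energy is quoted. The harmonic free energy on the other footing comes to a barrier of 30.8 kcal/mol in free energy (harmonic, 1 M) above the separated molecules at ωB97M-V/def2-TZVP//B3LYP-D3(BJ)/def2-SVP in the gas phase. The Grimme treatment on that same footing comes to a barrier of 31.3 kcal/mol in free energy (low modes after Grimme, 1 M) above the separated molecules at ωB97M-V/def2-TZVP//B3LYP-D3(BJ)/def2-SVP in the gas phase.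

All of these figures share one zero, the separated molecules. Where else can the count begin? The climb from the reactant end of the path comes out as a barrier of 23.1 kcal/mol in electronic energy above the complex of the two partners at ωB97M-V/def2-TZVP//B3LYP-D3(BJ)/def2-SVP in the gas phase. The corresponding figure for the harmonic free energy is a barrier of 27.6 kcal/mol in free energy (harmonic, 1 atm) above the complex of the two partners at ωB97M-V/def2-TZVP//B3LYP-D3(BJ)/def2-SVP in the gas phase. How far apart do the two zeros lie? Counted from the complex of the two partners the barrier in electronic energy at B3LYP-D3(BJ)/def2-SVP in the gas phase is 11.5 kcal/mol higher than counted from the separated molecules. One caution: in a basis of this size each partner borrows the other's basis functions once the two are close, which lowers the complex and the transition state by a few kcal/mol against the separated molecules (basis-set superposition).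

The path leads on to the product `CO[C@H]1[C@H](C#N)CC=C[C@H]1S(C)(=O)=O`. The step has a -27.9 kcal/mol reaction energy in electronic energy between the minima at the two ends of the path at B3LYP-D3(BJ)/def2-SVP in the gas phase. The step also has a -32.9 kcal/mol reaction energy in electronic energy between the minima at the two ends of the path at ωB97M-V/def2-TZVP//B3LYP-D3(BJ)/def2-SVP in the gas phase.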